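`CC(C)[O-:3].FC(F)(F)[C@@H]1[CH2:8][O:9]1`

Student: I keep meeting different values for the barrier of this epoxide opening; which of them is the barrier?

Tutor: Look at the bonds. O3-C8 forms and C8-O9 breaks, in the same step. O3 is the negatively charged oxygen of `CC(C)[O-]`. C8 is the methylene carbon of the three-membered ring in `FC(F)(F)[C@@H]1[CH2:8][O:9]1`, and O9 is the oxygen of that ring. In the product `CC(C)[O:3][CH2:8][C@H]([O-:9])C(F)(F)F` the ring is open and the negative charge stands on O9. There is one saddle point between the two sides, and still two things are open. Which kind of energy is meant? From where does the count begin?

A convention comes before any value: energies are given in electronic energy at ωB97M-V/def2-TZVP//B3LYP-D3(BJ)/ma-def2-SVP (with p functions on hydrogen) in a conductor-like polarizable continuum model of methanol, unless something else is named, and a barrier is counted from the separated molecules; the geometries were optimised in that medium too. Under that convention the saddle point stands for a 5.3 kcal/mol barrier in electronic energy above the separated molecules at ωB97M-V/def2-TZVP//B3LYP-D3(BJ)/ma-def2-SVP (with p functions on hydrogen) in a conductor-like polarizable continuum model of methanol.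

Now walk through the kinds of energy. With the vibrational ground level included, going from electronic energy to electronic energy with zero-point energy at B3LYP-D3(BJ)/ma-def2-SVP (with p functions on hydrogen) in a conductor-like polarizable continuum model of methanol moves the barrier, counted from the separated molecules, by 0.2 kcal/mol, which counts as about the same. Next in the walk, going from electronic energy to enthalpy at B3LYP-D3(BJ)/ma-def2-SVP (with p functions on hydrogen) in a conductor-like polarizable continuum model of methanol moves the barrier, counted from the separated molecules, by 0.4 kcal/mol, which counts as about the same. What does the free energy do? Here going from electronic energy to free energy (harmonic, 1 atm) at B3LYP-D3(BJ)/ma-def2-SVP (with p functions on hydrogen) in a conductor-like polarizable continuum model of methanol raises the barrier, counted from the separated molecules, by 10.9 kcal/mol. The soft vibrations can be handled differently. In the treatment after Grimme, the entropy of each vibration lies between that of a harmonic oscillator and that of a free rotor, closer to the rotor the softer the vibration is, while zero-point energy and enthalpy stay harmonic. With it, going from electronic energy to free energy (low modes after Grimme, 1 atm) at B3LYP-D3(BJ)/ma-def2-SVP (with p functions on hydrogen) in a conductor-like polarizable continuum model of methanol raises the barrier, counted from the separated molecules, by 12.3 kcal/mol. The standard state is the next choice, and for the harmonic treatment the computed result is a 14.3 kcal/mol barrier in free energy (harmonic, 1 M) above the separated molecules at ωB97M-V/def2-TZVP//B3LYP-D3(BJ)/ma-def2-SVP (with p functions on hydrogen) in a conductor-like polarizable continuum model of methanol.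

The other question was the starting point. What does the same saddle point give when the two reactants are already side by side at the start of the count? Counting in that way, one obtains an 8.3 kcal/mol barrier in electronic energy above the complex of the two partners at ωB97M-V/def2-TZVP//B3LYP-D3(BJ)/ma-def2-SVP (with p functions on hydrogen) in a conductor-like polarizable continuum model of methanol. How far apart do the two zeros lie at the level of the geometries? There, counted from the complex of the two partners the barrier in electronic energy at B3LYP-D3(BJ)/ma-def2-SVP (with p functions on hydrogen) in a conductor-like polarizable continuum model of methanol is 2.6 kcal/mol higher than counted from the separated molecules. One caution: in a basis of this size each partner borrows the other's basis functions once the two are close, which lowers the complex and the transition state by a few kcal/mol against the separated molecules (basis-set superposition).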